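Let us start with what stands on the board. The diene `COC1=CC=CC1` is a five-membered carbocycle, drawn with labels as `CO[C:9]1=[CH:4][CH:6]=[CH:8]C1`. Its conjugated carbons run C9, C4, C6, C8, and a ring methylene joins C8 back to C9. C9 carries the methoxy group; C8 carries only hydrogen. The other molecule, `O=C[CH:3]=[CH2:5]`, has the aldehyde group on C3, while C5 is a plain methylene end.

Now we read the product, `CO[C@@:9]12C[C@@H:8]([CH:6]=[CH:4]1)[CH2:5][C@H:3]2C=O`. C9 is bonded to C3 there and C8 to C5, so two bonds form: C9-C3 is a new bond and C8-C5 is a new bond. C4-C6 rises to a double bond. C9-C4 drops to a single bond, C6-C8 drops to a single bond, and C3-C5 drops to a single bond. The carbon with the methoxy group ends up beside the carbon with the aldehyde group, and the product is bicyclic, with the old methylene as a bridge. At the saddle point the reacting atoms form a ring of six atoms, and the calculation labels its shape endo, with the aldehyde partner s-cis.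

What do we want to ask? How high is the barrier for this step, what does the reaction give back, and how far does each answer depend on the level we quote? Before any energy we fix our convention: the level is B3LYP-D3(BJ)/def2-SVP in the gas phase and the energies are given in electronic energy, unless something else is named; a barrier is counted from the separated molecules.

For the geometry's own level we write on the board a barrier in electronic energy above the separated molecules at B3LYP-D3(BJ)/def2-SVP in the gas phase that comes to 3.2 kcal/mol. Beside it goes a -23.2 kcal/mol reaction energy in electronic energy between the separate, relaxed molecules of the two sides at B3LYP-D3(BJ)/def2-SVP in the gas phase.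

Now we walk through the other names, one after another. We keep the basis set and take the name without the correction term, which brings us a barrier in electronic energy above the separated molecules at B3LYP/def2-SVP//B3LYP-D3(BJ)/def2-SVP in the gas phase that comes to 12.6 kcal/mol. As a shift, going from B3LYP-D3(BJ)/def2-SVP to B3LYP/def2-SVP//B3LYP-D3(BJ)/def2-SVP, in electronic energy in the gas phase, raises the barrier, counted from the separated molecules, by 9.4 kcal/mol. The reaction energy entry is then a -14.3 kcal/mol reaction energy in electronic energy between the separate, relaxed molecules of the two sides at B3LYP/def2-SVP//B3LYP-D3(BJ)/def2-SVP in the gas phase.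

Next we put the correction term back and change the basis set, and the computed entry is a barrier in electronic energy above the separated molecules at B3LYP-D3(BJ)/def2-TZVP//B3LYP-D3(BJ)/def2-SVP in the gas phase that comes to 7.1 kcal/mol. Against our starting line, going from B3LYP-D3(BJ)/def2-SVP to B3LYP-D3(BJ)/def2-TZVP//B3LYP-D3(BJ)/def2-SVP, in electronic energy in the gas phase, raises the barrier, counted from the separated molecules, by 3.9 kcal/mol. For the reaction we note a -16.1 kcal/mol reaction energy in electronic energy between the separate, relaxed molecules of the two sides at B3LYP-D3(BJ)/def2-TZVP//B3LYP-D3(BJ)/def2-SVP in the gas phase.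

Then comes the second family of names, one basis set at a time. We begin with a barrier in electronic energy above the separated molecules at ωB97X-D/def2-SVP//B3LYP-D3(BJ)/def2-SVP in the gas phase that comes to 7.0 kcal/mol, and going from B3LYP-D3(BJ)/def2-SVP to ωB97X-D/def2-SVP//B3LYP-D3(BJ)/def2-SVP, in electronic energy in the gas phase, raises the barrier, counted from the separated molecules, by 3.8 kcal/mol. After it we have a barrier in electronic energy above the separated molecules at ωB97X-D/def2-TZVP//B3LYP-D3(BJ)/def2-SVP in the gas phase that comes to 10.6 kcal/mol, and going from B3LYP-D3(BJ)/def2-SVP to ωB97X-D/def2-TZVP//B3LYP-D3(BJ)/def2-SVP, in electronic energy in the gas phase, raises the barrier, counted from the separated molecules, by 7.4 kcal/mol. The remaining line on the board is a barrier in electronic energy above the separated molecules at ωB97X-D/6-311+G(d,p)//B3LYP-D3(BJ)/def2-SVP in the gas phase that comes to 9.1 kcal/mol. Here going from B3LYP-D3(BJ)/def2-SVP to ωB97X-D/6-311+G(d,p)//B3LYP-D3(BJ)/def2-SVP, in electronic energy in the gas phase, raises the barrier, counted from the separated molecules, by 5.9 kcal/mol. Outside that comparison, ωB97M-V/def2-TZVP, which benchmarks usually find more accurate, gives this step a barrier of 9.9 kcal/mol and a reaction energy of -26.5 kcal/mol on the same geometries.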